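Which groups sit on or next to the reacting atoms of this step, `COC(=O)[C:9]#[N+:4][S-:8].FC(F)(F)[C:5]#[CH:2]>>COC(=O)[c:9]1[n:4][s:8][cH:2][c:5]1C(F)(F)F`?

The step drawn here, read from left to right, is a 1,3-dipolar cycloaddition of a nitrile sulfide to an alkyne.

The left side holds two molecules. In the nitrile sulfide `COC(=O)[C:9]#[N+:4][S-:8]`, C9 carries a methyl ester group and is triply bonded to N4; N4 bears a formal plus charge and the terminal sulfur S8 a formal minus charge. In the alkyne `[CH:2]#[C:5]C(F)(F)F`, a triple bond joins C5 and C2; C5 carries a trifluoromethyl group and C2 carries one hydrogen.

What stands on the right side? One molecule, `COC(=O)[c:9]1[n:4][s:8][cH:2][c:5]1C(F)(F)F`. Its five-membered ring runs from C9 through N4, S8, C2 and C5 back to C9, and it bears no formal charge.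

Which bonds are new? Two bonds form. C9-C5 links the carbon bearing the ester group to the carbon bearing the trifluoromethyl group, and S8-C2 links the sulfur to the carbon bearing the hydrogen. The drawing pairs the ends of the alkyne in this one way, and the reverse pairing is absent from it.

Which bonds are gone? No link between two atoms breaks outright. C9-N4 and C5-C2 are drawn as triple bonds on the left and as ring bonds on the right.

Both reaction energies are differences between the separate, relaxed molecules of the two sides, product side less reactant side; geometries, harmonic frequencies and energies are all computed at B3LYP-D3(BJ)/def2-SVP in the gas phase; throughout this class two molecules become one. This step has an electronic reaction energy of -89.1 kcal/mol; with zero-point energy it stands at -85.1 kcal/mol: a correction of +4.0 kcal/mol.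

Zero-point energy is what vibrations hold even at absolute zero; one molecule made from two has more vibrations than the two had together. Class aside, over 22,029 computed steps in which two molecules become one, none larger than 28 non-hydrogen atoms, around a median of +4.5 kcal/mol, four in five of the corrections lie from +3.4 kcal/mol to +5.6 kcal/mol; for a step whose class is not counted, that gives: electronic reaction energy plus 4.5 kcal/mol, margin 1.1 kcal/mol. That margin comes from the classes counted, most of them cycloadditions, and holds less often outside them.

Within the class, over 396 counted steps, the correction has its median at +4.1 kcal/mol; +3.6 kcal/mol to +4.8 kcal/mol holds four of five; this step lies inside that range. The class's rule gives a further step's reaction energy with zero-point energy as its electronic reaction energy plus 4.1 kcal/mol, give or take 0.7 kcal/mol, that range's farthest reach from its median; neither margin says how accurate a reaction energy is at this level: each measures the spread of the correction.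

For this step the coarser estimate is -84.6 kcal/mol, the computed value -85.1 kcal/mol: 0.5 kcal/mol away, inside the coarser rule's margin of 1.1 kcal/mol. By the class's rule the estimate is -89.1 kcal/mol plus 4.1 kcal/mol, or -85.0 kcal/mol: a gap of 0.1 kcal/mol to the computed -85.1 kcal/mol, inside that rule's margin of 0.7 kcal/mol; here the class's rule comes nearer. On the same geometries the more reliable ωB97M-V/def2-TZVP gives this step an electronic reaction energy of -97.3 kcal/mol.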